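`C[C:9](=[C:3](C)C)[NH:7][C:5](N)=O`

The bonds of this step change in a ring of four atoms at the saddle point, made up of N7, C5, C3 and C9, and the reaction as drawn is `C[C:9](=[C:3](C)C)[NH:7][C:5](N)=O>>[H]/[N:7]=[C:9](\C)[C:3](C)(C)[C:5](N)=O`. The steps of one class all share one pattern of changing bonds between the same elements; in this step a carbon-carbon bond forms, a carbon-nitrogen bond breaks, a carbon-nitrogen single bond becomes a double bond and a carbon-carbon double bond becomes a single bond; the members are steps that start from one molecule, taken from two public data sets and computed anew. The sorting looks at the changing bonds and at which of them share an atom, at nothing beyond in the molecule; the members hold up to 10 non-hydrogen atoms.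

The starting molecule is a urea with an alkene on one of its nitrogens. N7 carries one hydrogen and stands between the carbonyl carbon C5 and the alkene carbon C9. C5 bears the carbonyl oxygen and a second nitrogen, an unsubstituted amino group. C9 bears a methyl group and is double-bonded to C3, which bears two methyl groups, and neither alkene carbon has a hydrogen on it. In the step, the carbonyl carbon C5, with its oxygen and amino group, changes partner from N7 to C3: the C5-C3 bond forms and the N7-C5 bond breaks. In the same step N7-C9 rises to a double bond and C9-C3 drops to a single bond. The product is an imine and a primary amide in one molecule. N7 now bears just its hydrogen and the double bond to C9, and C3 has become a quaternary carbon, bonded to C5, C9 and its two methyl groups.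

In this class one molecule passes through the saddle point; level, geometries and harmonic frequencies: B3LYP-D3(BJ)/def2-SVP, gas phase; both barriers count from the minimum at the reactant end of the path. No vibration is ever at rest; what all of them keep at absolute zero is the zero-point energy, and its change enters the barrier. This step's barrier is 63.0 kcal/mol in electronic energy and 60.4 kcal/mol with zero-point energy: a correction of -2.6 kcal/mol. Four in five of 194 counted steps of the class show a correction from -3.1 kcal/mol to -1.6 kcal/mol, median -2.3 kcal/mol; this step's correction lies inside that range. Taking 2.3 kcal/mol off the electronic barrier of each of these steps gave the one with zero-point energy to within 0.8 kcal/mol in at least four cases in five: the margin to keep. Here: 63.0 kcal/mol less 2.3 kcal/mol leaves 60.7 kcal/mol, against 60.4 kcal/mol computed: 0.3 kcal/mol apart, inside the margin.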